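Start with the drawing: `[CH2:6]=[NH+:9][CH2-:1].C[C:2](Oc1ccccc1)=[CH2:3]>>C[C@@:2]1(Oc2ccccc2)[CH2:1][NH:9][CH2:6][CH2:3]1`. The dipole is `[CH2:6]=[NH+:9][CH2-:1]`, and its two end carbons are C1 and C6, with N9 between them. In the phenoxy member the alkene is `[CH2:3]=[C:2](C)Oc1ccccc1`: C3 is a bare methylene end, and C2 carries a methyl group and a phenoxy group. Now swap one group. The second alkene is `[CH2:3]=[C:2](C)C(OC)OC`, where C2 again has its methyl group and, beside it, a dimethoxymethyl group. In the first alkene an oxygen stands directly on C2; in the second a carbon stands between C2 and the two oxygens. Where does the change sit, then? Right on a reacting atom: C2 is the carbon that receives the new bond C1-C2, while C6-C3 forms at the other end of the alkene. Two bonds form, so a ring of five atoms closes.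

What would you guess from the structures alone? The forecaster reasoned that the filled orbital of the ylide should seek the empty orbital of the alkene. It reasoned that the oxygen lone pair of the phenoxy member should push density into C3 and raise that empty orbital. For the dimethoxymethyl member the forecaster reasoned that the two oxygens could not conjugate with the double bond and would act only through an inductive pull. That pull should slightly lower the empty orbital and improve the match with the ylide. The forecaster expected the dimethoxymethyl member to have the lower barrier, and it guessed how wide the gap would be.

Unless something else is named, barriers are counted from the separated molecules and given in electronic energy, in the gas phase, at ωB97M-V/def2-TZVP//B3LYP-D3(BJ)/def2-SVP. On the direction of the effect, the blind forecast that the dimethoxymethyl member would have the lower barrier holds: the barrier in electronic energy above the separated molecules at ωB97M-V/def2-TZVP//B3LYP-D3(BJ)/def2-SVP in the gas phase for the phenoxy member, 3.7 kcal/mol, is higher than that for the dimethoxymethyl member, 0.4 kcal/mol. The blind forecast of 2.5 kcal/mol for the gap by which the dimethoxymethyl member would lie below the other, both barriers taken in electronic energy above the separated molecules at ωB97M-V/def2-TZVP//B3LYP-D3(BJ)/def2-SVP in the gas phase, came out 0.8 kcal/mol too small, which counts as a hit. Stated from one member to the other, the barrier in electronic energy above the separated molecules at ωB97M-V/def2-TZVP//B3LYP-D3(BJ)/def2-SVP in the gas phase of the phenoxy member lies 3.3 kcal/mol above that of the dimethoxymethyl member.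

Now go to the transition states, both exo, each with the reacting atoms in a ring of five atoms. Endo and exo go by the alkene's methyl group here, and not by the group that is varied. The bond orders are of Wiberg's kind, in the IAO basis and the charges are IAO charges, at B3LYP-D3(BJ)/def2-SVP. The group was changed on C2. The next bond to ask about is C1-C2. How long is it at the saddle point? C1-C2 at the transition state of the dimethoxymethyl member, 2.51 Å, is longer than that bond at the transition state of the phenoxy member, 2.41 Å. What about the other new bond, C6-C3, and the two ends of the dipole? The two members are about the same in the C6-C3 distance, the charge on C6 and the charge on C1, all at the transition state.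

Look at the alkene carbons next. The charge on C2 at the transition state of the dimethoxymethyl member, -0.03 e, is more negative than that at the transition state of the phenoxy member, 0.17 e, and the charge on C3 at the transition state of the phenoxy member, -0.36 e, is more negative than that at the transition state of the dimethoxymethyl member, -0.33 e.

Now set the two new bonds side by side within each member. C1-C2 at the transition state of the phenoxy member, 2.41 Å, is shorter than C6-C3, 2.53 Å; at the transition state of the phenoxy member, C1-C2 and C6-C3 are about equally far along. C1-C2 at the transition state of the dimethoxymethyl member, 2.51 Å, is shorter than C6-C3, 2.56 Å; C6-C3 and C1-C2 are about equally far along at the transition state of the dimethoxymethyl member. How far along the path do you stand at these points? The transition state is early in both members.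

Where does the step end? The reaction energy in electronic energy between the separate, relaxed molecules of the two sides at ωB97M-V/def2-TZVP//B3LYP-D3(BJ)/def2-SVP in the gas phase for the phenoxy member, -70.1 kcal/mol, is higher than that for the dimethoxymethyl member, -73.1 kcal/mol.

Does the C1-C2 distance at the transition state go along with the barrier here?

In this pair the lower barrier in electronic energy above the separated molecules at ωB97M-V/def2-TZVP//B3LYP-D3(BJ)/def2-SVP in the gas phase goes with the longer C1-C2 distance at the transition state.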